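`COC(=O)[N-:5]/[N+:3](C)=[N:2]/C.COC(=O)[CH:7]=[CH2:1]>>COC(=O)[N:5]1[N:3](C)[N:2](C)[CH2:1][C@@H:7]1C(=O)OC`

`COC(=O)[N-:5]/[N+:3](C)=[N:2]/C.N#CC[CH:7]=[CH2:1]>>COC(=O)[N:5]1[N:3](C)[N:2](C)[CH2:1][C@H:7]1CC#N`

The two reactions shown share their class: either one, taken from left to right as drawn, is a 1,3-dipolar cycloaddition of an azimine to an alkene.

The single change between the two: the group on C7 of the alkene, a methoxycarbonyl group in the methoxycarbonyl member and a cyanomethyl group in the cyanomethyl member. Left-hand side, both members: the azimine, a chain of three nitrogens. N5 carries a methoxycarbonyl group of its own and the formal minus charge, N3 carries a methyl group and the formal plus charge, and N2 carries a methyl group and is joined to N3 by a double bond. With it comes the alkene, C1 being its methylene end and C7 its substituted end. Right-hand side, both members: one molecule built on a five-membered ring of three nitrogens and two carbons, with the formal charges gone. Ring order: N5, N3, N2, C1, C7, and back to N5. New on the right are N2-C1 and N5-C7: two bonds form. No bond is gone; N2-N3 drops to a single bond, and C1-C7 drops to a single bond. The changed group sits directly on C7, an atom with a new bond, on both sides. On the right, C7 is a ring carbon bonded to N5 and C1 and still carrying that group. In the cyanomethyl member a methylene carbon is the atom attached to C7, and the cyano group stands one atom further off.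

Two reaction energies within 1.0 kcal/mol of each other are too close to call; otherwise the more negative one is named as the lower; what is compared throughout is the electronic reaction energy in the gas phase; structures are not part of the comparison: reactants and products are those optimised at B3LYP-D3(BJ)/def2-SVP for both levels; either member's reaction energy is a difference between the separate, relaxed molecules of the two sides: right-hand side less left-hand side.

Taken at B3LYP-D3(BJ)/def2-SVP, the reaction energy is -46.7 kcal/mol in the methoxycarbonyl member's case and -47.9 kcal/mol in the cyanomethyl member's; the two differ by 1.2 kcal/mol, with the cyanomethyl member the lower.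

At ωB97M-V/def2-TZVP the methoxycarbonyl member shows a reaction energy of -48.6 kcal/mol, the cyanomethyl member one of -48.4 kcal/mol; with a difference of 0.2 kcal/mol no lower member is named.

Subtracting the methoxycarbonyl member's reaction energy from the cyanomethyl member's gives the energy of a formal exchange: the cyanomethyl member's reaction forwards, the methoxycarbonyl member's backwards.

The shifts from B3LYP-D3(BJ)/def2-SVP to ωB97M-V/def2-TZVP are -1.9 kcal/mol (the methoxycarbonyl member) and -0.5 kcal/mol (the cyanomethyl member); the difference reads -1.2 kcal/mol at B3LYP-D3(BJ)/def2-SVP and +0.2 kcal/mol at ωB97M-V/def2-TZVP and so changes by 1.4 kcal/mol.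

From 214 reactions of this class 289 pairs were formed and counted: a pair's difference changes by a median of 0.8 kcal/mol, against 1.4 kcal/mol for a reaction energy alone, both as sizes; in eight pairs out of ten the change is 1.4 kcal/mol or less; a lower member is named at B3LYP-D3(BJ)/def2-SVP in 224 pairs; at ωB97M-V/def2-TZVP that member stays lower in 203, gives way in none, and the call is too close in 21; this pair was itself counted.

For one more pair from the class, the difference at ωB97M-V/def2-TZVP can be put equal to the one at B3LYP-D3(BJ)/def2-SVP, a rule that is off by 1.4 kcal/mol or less eight times out of ten; the ranking is kept in 203 of 224 ranked pairs; one reaction energy alone shifts by 1.4 kcal/mol in the median, more than the 0.8 kcal/mol of a difference but short of double; the accuracy of either level is not what these counts test.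

The rule, applied to this pair, misses by 1.4 kcal/mol, within the 1.4 kcal/mol allowed; the cyanomethyl member lies lower at B3LYP-D3(BJ)/def2-SVP, while at ωB97M-V/def2-TZVP no lower member can be named.

How often such an estimate holds was counted on some computed cases of the class; for further cases it may hold less often.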